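`C/[C:7](N)=[C:8](/O)[C:6](O)=[O:3]`

One bond has to be made in this step and none is broken outright: C7-O3 forms, joining the carbonyl oxygen of the acid group to the alkene carbon that carries the methyl and amino groups. In the reactant `C/[C:7](N)=[C:8](/O)[C:6](O)=[O:3]` the atoms O3, C6, C8 and C7 stand in a row, with double bonds drawn at either end of that row. In the product `C[C:7]1(N)[O:3][C:6](O)=[C:8]1O` the same atoms are the members of a four-membered ring. The drawn structures show what accompanies the closure. C8-C7 drops to a single bond. C6-C8 rises to a double bond. C6-O3 drops to a single bond. At the saddle point the reacting atoms form a ring of four atoms.

The saddle point and the minima on both sides of it were optimised at B3LYP-D3(BJ)/def2-SVP, and each further level enters as a single point on those structures. Two matters are then open. How high is the climb to this ring closure, and what does each of the levels considered here make of it? How does the energy of the ring compare with that of the open chain?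

A convention comes ahead of the values: barriers are counted from the minimum at the reactant end of the path; unless something else is named they are given in electronic energy, in the gas phase, at B3LYP-D3(BJ)/def2-SVP. For the barrier, keeping the structures of the saddle point and of the minima on both sides as B3LYP-D3(BJ)/def2-SVP gave them, the barrier in electronic energy above the minimum at the reactant end of the path in the gas phase is 54.3 kcal/mol at B3LYP-D3(BJ)/def2-SVP, 53.1 kcal/mol at M06-2X/def2-TZVP and 50.5 kcal/mol at ωB97M-V/def2-TZVP.

The reaction energies are taken in the same order of levels. The geometry's own level yields a reaction energy of 52.2 kcal/mol in electronic energy between the minima at the two ends of the path at B3LYP-D3(BJ)/def2-SVP in the gas phase. Next comes a reaction energy of 47.3 kcal/mol in electronic energy between the minima at the two ends of the path at M06-2X/def2-TZVP//B3LYP-D3(BJ)/def2-SVP in the gas phase. The third value is a reaction energy of 46.2 kcal/mol in electronic energy between the minima at the two ends of the path at ωB97M-V/def2-TZVP//B3LYP-D3(BJ)/def2-SVP in the gas phase.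

What remains is the shift of the barrier against the geometry's own level. For this one saddle point, going from B3LYP-D3(BJ)/def2-SVP to M06-2X/def2-TZVP//B3LYP-D3(BJ)/def2-SVP, in electronic energy in the gas phase, lowers the barrier, counted from the minimum at the reactant end of the path, by 1.2 kcal/mol. Likewise, going from B3LYP-D3(BJ)/def2-SVP to ωB97M-V/def2-TZVP//B3LYP-D3(BJ)/def2-SVP, in electronic energy in the gas phase, lowers the barrier, counted from the minimum at the reactant end of the path, by 3.8 kcal/mol.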